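A: On seeing `C/[CH:8]=[C:7](C)/[C:2](N)=[CH:9]\N` and `CC1=C(N)C(N)C1C`, the forecaster thought of a ring closure in which the two ends of a four-carbon chain would be joined.

B: Put it in labels, so that we speak of the same atoms.

A: The chain runs C8, C7, C2, C9. C8 carries a methyl group, C7 another, C2 an amino group and C9 the second amino group. C9-C8 forms and closes a ring of four atoms. C7-C8 drops to a single bond. C2-C9 drops to a single bond. C2-C7 rises to a double bond. Nothing is broken outright.

B: What did the forecaster make of the cost?

A: The forecaster reasoned that the price would lie in twisting the chain ends out of conjugation and in building the small ring. It expected the closure to run uphill in energy, and it expected a high barrier for that reason.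

B: And the substituents?

A: The forecaster judged that the amino group on C2 would keep its conjugation with the surviving double bond and would matter little. The amino group on C9 was expected to give up conjugation as its carbon turns pyramidal. The forecaster thought that its lone pair could still soften the transition state somewhat. The methyl groups were expected to cancel out roughly. The forecaster concluded that the barrier should come out somewhat below that of a bare chain of the same kind.

B: Where along the path did it put the saddle point?

A: The forecaster argued that an uphill closure should have a transition state that looks like the ring. It expected a contracted distance between the two ends and guessed a late transition state.

B: Then to the calculation, geometry before energy. What does the path look like?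

A: As for its shape, the path runs in one stage. The saddle point has a single imaginary frequency of 482i cm-1, and the calculation gives C9-C8 measuring 2.27 Å at the transition state. For the closed ring it gives C9-C8 measuring 1.59 Å at the product end of the path.

B: How far along is the bonding there? Define your terms.

A: A word on terms: by bond order is meant the Wiberg bond order in the IAO basis, by charge the IAO charge, at B3LYP-D3(BJ)/def2-SVP. The calculation gives a bond order of 0.48 for C9-C8 at the transition state, and C9-C8 stands at 49% of its change in bond order.

B: And the three bonds of the old chain?

A: At the same point the calculation gives a bond order of 1.23 for C2-C9, a bond order of 1.46 for C2-C7 and a bond order of 1.31 for C7-C8.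

B: Does charge build up on the two ends?

A: The calculation finds C9 with a charge of -0.04 e at the reactant end of the path and C8 with a charge of -0.16 e. At the saddle point it finds C9 with a charge of -0.05 e at the transition state and C8 with a charge of -0.15 e.

B: Now the energies. By what convention?

A: The convention is this: what follows is electronic energy at M06-2X/def2-TZVP on geometries from B3LYP-D3(BJ)/def2-SVP in the gas phase wherever nothing else is named, with each barrier counted from the minimum at the reactant end of the path. The calculation gives a barrier of 42.2 kcal/mol in electronic energy above the minimum at the reactant end of the path at M06-2X/def2-TZVP//B3LYP-D3(BJ)/def2-SVP in the gas phase.

B: How does the product end stand against the reactant end?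

A: For that the calculation gives a reaction energy of 1.2 kcal/mol in electronic energy between the minima at the two ends of the path at M06-2X/def2-TZVP//B3LYP-D3(BJ)/def2-SVP in the gas phase.

B: Does the height depend on the functional?

A: The calculation was repeated with other functionals, and on this one geometry the barrier in electronic energy above the minimum at the reactant end of the path in the gas phase comes to 37.9 kcal/mol at B3LYP-D3(BJ)/def2-SVP, 41.3 kcal/mol at ωB97M-V/def2-TZVP and 42.2 kcal/mol at M06-2X/def2-TZVP.

B: Then the guesses, one at a time. The distance between the ends?

A: On the distance, the blind forecast of 2.15 Å for C9-C8 at the transition state came out 0.12 Å too short, which counts as a hit.

B: The place of the saddle point on the path?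

A: On that, the blind forecast that the transition state would be late does not hold: this is a central transition state.

B: And the height?

A: On the height, the blind forecast of 40.0 kcal/mol for the barrier in electronic energy above the minimum at the reactant end of the path at M06-2X/def2-TZVP//B3LYP-D3(BJ)/def2-SVP in the gas phase came out 2.2 kcal/mol too low.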